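`C[O:1][C@@:7]1(CC(F)(F)F)[N:4]=[N:8]1`

Two groups sit on C7, the carbon of the three-membered ring: a methoxy group, bound through O1, and a trifluoroethyl group. The two ring nitrogens, N4 and N8, are joined to each other and each is joined to C7. The reaction as drawn is `C[O:1][C@@:7]1(CC(F)(F)F)[N:4]=[N:8]1>>C[O:1][C:7]CC(F)(F)F.[N:4]#[N:8]`. The step drawn here, read from left to right, is a loss of dinitrogen from a diazirine to a carbene. C7-N4 and C7-N8 break, the pair N4 and N8 leaves as `N#N`, and C7 remains bound to O1 and to the carbon of the trifluoroethyl group.

A sceptic wants the geometry before anything else. Do the two ring bonds to C7 start out alike, and do they stretch alike? The reactant end has a C7-N4 distance of 1.46 Å at the reactant end of the path and a C7-N8 distance of 1.45 Å. The optimised saddle point has C7-N4 at 2.02 Å and C7-N8 at 1.72 Å at the transition state. Distances alone say nothing about bonding, so what has happened to the bonds themselves? The bond orders are of Wiberg's kind, in the IAO basis and the charges are IAO charges, at B3LYP-D3(BJ)/def2-SVP. The calculation finds a C7-N4 bond order of 0.51 at the transition state and a C7-N8 bond order of 0.68. How far is that along the way? C7-N4 has covered 45% of the way to its product bond order, and C7-N8 has covered 29% of the way to its product bond order. What of N4-N8, drawn as a double bond in the reactant and a triple bond in the product? The transition state has an N4-N8 bond order of 2.33 at the transition state.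

Which motion carries the molecule across? The saddle point has a single imaginary frequency of 493i cm-1, and C7-N4 makes up 59% of the stretching of the two breaking bonds in the imaginary mode. Does anything stop along the way, and where on the path does the saddle point stand? Along the path the bonds change in one stage, and the saddle point is early.

The carbon left behind raises a further question: what charge does it hold? The calculation places 0.33 e on C7 at the reactant end of the path and 0.15 e on C7 at the transition state.

Only now comes the energy, and it needs its terms stated. Barriers are counted from the reactant at its lowest located minimum; unless something else is named they are given in free energy (harmonic, 1 atm), in the gas phase, at ωB97M-V/def2-TZVP//B3LYP-D3(BJ)/def2-SVP. How high is the climb? The calculation gives a barrier of 28.3 kcal/mol in free energy (harmonic, 1 atm) above the reactant at its lowest located minimum at ωB97M-V/def2-TZVP//B3LYP-D3(BJ)/def2-SVP in the gas phase. Where does the step end? The computed answer is a -13.1 kcal/mol reaction energy in free energy (harmonic, 1 atm) between the separate, relaxed molecules of the two sides at ωB97M-V/def2-TZVP//B3LYP-D3(BJ)/def2-SVP in the gas phase.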